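`Clc1ccccc1[C:4]1=[C:10](Cl)[C:3](=[O:8])[C:7](=[O:6])[O:5]1`

What separates the two structures? One group: the aryl group on C4 is 2-chlorophenyl in `[O:6]=[C:7]1[O:5][C:4](c2ccccc2Cl)=[C:10](Cl)[C:3]1=[O:8]` and 4-fluorophenyl in `[O:6]=[C:7]1[O:5][C:4](c2ccc(F)cc2)=[C:10](Cl)[C:3]1=[O:8]`. Everything else is shared: a five-membered ring with a chlorine on one carbon and two carbonyl groups side by side. The ring holds O5, C4, C10, C3 and C7; C10 bears the chlorine, C3 carries O8 and C7 carries O6.

What has to happen to that ring? C7 leaves with O6 as carbon monoxide, `[C-:7]#[O+:6]`: O5-C7 breaks and C7-C3 breaks, in the same step. In the open chain left behind, O5-C4 rises to a double bond, C3-C10 rises to a double bond and C10-C4 drops to a single bond; in the carbon monoxide, C7-O6 rises to a triple bond. The 2-chlorophenyl member ends as `[O:8]=[C:3]=[C:10](Cl)[C:4](=[O:5])c1ccccc1Cl`, the 4-fluorophenyl member as `[O:8]=[C:3]=[C:10](Cl)[C:4](=[O:5])c1ccc(F)cc1`. C4 keeps all its neighbours, and it stands next to O5, the atom at which the ring opens.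

Three things are open. Does a change of group on C4 alter the barrier? Does it alter how the two breaking bonds stand at the transition state? Does it alter where the step ends?

The barrier comes before any talk of bonds. Energies are given in electronic energy at ωB97M-V/def2-TZVP//B3LYP-D3(BJ)/def2-SVP in the gas phase, unless something else is named, and a barrier is counted from the reactant at its lowest located minimum. Set side by side, going from the 4-fluorophenyl member to the 2-chlorophenyl member lowers the barrier in electronic energy above the reactant at its lowest located minimum at ωB97M-V/def2-TZVP//B3LYP-D3(BJ)/def2-SVP in the gas phase by 2.7 kcal/mol, from 33.0 kcal/mol to 30.3 kcal/mol.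

A barrier alone leaves the saddle point unseen, and each member's has to be inspected. By bond order is meant the Wiberg bond order in the IAO basis, at B3LYP-D3(BJ)/def2-SVP. The atom next to the changed position is O5. How does O5-C7 stand against C7-C3 in each member? At the transition state of the 2-chlorophenyl member, O5-C7 is further along than C7-C3. With the other aryl group, O5-C7 is further along than C7-C3 at the transition state of the 4-fluorophenyl member.

That gives an order within each member, and the extent is a separate matter. How much of each change has been made, and how evenly? The two members are about the same in the mean share of their change in bond order that the two breaking bonds have made, the share of its change in bond order that O5-C7 has made, the share of its change in bond order that C7-C3 has made and the synchronicity, all at the transition state.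

Where on the path do the saddle points stand? In the calculation, the transition state is late in both members.

Where does the step end? The two sides are the ring on one hand, and carbon monoxide with the open chain on the other. The reaction energy in electronic energy between the separate, relaxed molecules of the two sides at ωB97M-V/def2-TZVP//B3LYP-D3(BJ)/def2-SVP in the gas phase for the 2-chlorophenyl member, 18.1 kcal/mol, is lower than that for the 4-fluorophenyl member, 20.5 kcal/mol.

How far does the barrier comparison hang on the method? The geometry optimisation carries barriers of its own, and there the barrier in electronic energy above the reactant at its lowest located minimum at B3LYP-D3(BJ)/def2-SVP in the gas phase for the 2-chlorophenyl member, 31.3 kcal/mol, is lower than that for the 4-fluorophenyl member, 35.4 kcal/mol.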